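Let us put both molecules on the board as they stand at the reactant end, every bond still as drawn. On the left is `CC(=O)[CH:3]=[N+:9]=[N-:5]`: an acetyl group on C3, then C3 joined to N9, and N9 joined to the terminal N5, with a formal plus on N9 and a formal minus on N5. On the right is `CN(C)[CH:8]=[CH2:2]`: a dimethylamino group on C8, and C8 joined by a double bond to the methylene carbon C2.

Now the product, `CC(=O)[C@@H:3]1[N:9]=[N:5][C@H:8](N(C)C)[CH2:2]1`. We read a ring of five atoms off the drawing: C3, N9, N5, C8, C2 and back to C3. Two bonds are new. C3-C2 forms between the carbon that bears the acetyl group and the methylene end. N5-C8 forms between the terminal nitrogen and the carbon that bears the dimethylamino group. Inside the partners, C3-N9 drops to a single bond, and C2-C8 drops to a single bond as well. The formal charges on the two nitrogens are gone in the product. At the transition state the reacting atoms form a ring of five atoms, and the carbonyl of the acetyl group is s-cis to the C3-N9 bond.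

What do we want to know as we walk along the path? Where does the transition state lie in the stretch in which the bonds change? How high is it? How long are the two new bonds there, and how long are they at the product end?

Two conventions go on the board, so that each number has a meaning. For energies: unless something else is named, an energy here is an electronic energy at B3LYP-D3(BJ)/def2-SVP in the gas phase, and a barrier is counted from the complex of the two partners. For bonding: the bond orders are of Wiberg's kind, in the IAO basis.

We walk up to the top of the profile and look at the two gaps that have to close, the one between C3 and C2 and the one between N5 and C8. In the calculation, 38% into the stretch of the path in which the bonds change, the electronic energy at B3LYP-D3(BJ)/def2-SVP in the gas phase stands at 25.0 kcal/mol above the complex of the two partners; C3-C2 is 2.12 Å long (bond order 0.43), N5-C8 is 2.28 Å long (0.31). This is the saddle point itself: the transition state comes at 38% of the stretch of the path in which the bonds change. As for its character, judged by how far the bond changes have come, the transition state is early.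

How high is that, stated as a barrier? The climb comes out as a 25.0 kcal/mol barrier in electronic energy above the complex of the two partners at B3LYP-D3(BJ)/def2-SVP in the gas phase. On the same geometries, the second method yields a 28.7 kcal/mol barrier in electronic energy above the complex of the two partners at ωB97M-V/def2-TZVP//B3LYP-D3(BJ)/def2-SVP in the gas phase.

Does the path pause anywhere on its way across? The computed answer is that along the path the bonds change in one stage.

What remains is the other end of the stretch. There we look at the same two distances again, now as ring bonds of the product, and at where the energy has come to rest against the complex we started from. At the product end, 99% into the stretch of the path in which the bonds change, the electronic energy at B3LYP-D3(BJ)/def2-SVP in the gas phase stands at 6.9 kcal/mol below the complex of the two partners; C3-C2 is 1.55 Å long (bond order 0.97), N5-C8 is 1.63 Å long (0.85).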